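Notes to self on the ring opening of `OC[C@H:6]1CC[O:7][CH2:4]1`, bonds by label. One bond has to be made: C6-H4 forms. Two have to go: C4-H4 breaks and C6-C4 breaks. The labelled reaction is `OC[C@H:6]1CC[O:7][CH2:4]1>>OC[CH2:6]CC[O+:7]=[CH-:4]`.

Reading the reactant `OC[C@H:6]1CC[O:7][CH2:4]1`: a five-membered ring with one oxygen, O7. C4 is the ring methylene carbon next to O7, and it is also bonded to C6. C6 is the ring carbon that carries the hydroxymethyl group. H4 is one of the hydrogens on C4. In the product `OC[CH2:6]CC[O+:7]=[CH-:4]` the ring is gone. C6 has become an ordinary chain methylene carrying the former H4, and C4 sits at the end of the chain, attached to O7 alone, with one hydrogen left. As drawn, O7 bears a formal positive charge and C4 a formal negative one, and the bond between them is drawn double where the reactant has it single. The hydroxymethyl group and the other two ring carbons keep all their bonds.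

The reacting atoms C4, H4 and C6 form a ring of three atoms at the transition state: the hydrogen passes from one carbon to its direct neighbour while the bond between those two carbons opens.

Questions to carry along the path. Where in the stretch of bond changes does the transition state lie? Do the three bonds change in one go or in separate stages? How high is the barrier? What does the three-atom ring look like on either side of the top?

Conventions, once: the bond orders are of Wiberg's kind, in the IAO basis. And for energies, unless something else is named, an energy here is an electronic energy at B3LYP-D3(BJ)/def2-SVP in the gas phase, and a barrier is counted from the minimum at the reactant end of the path.

Start on the reactant side of the top, and look at where H4 stands between its two carbons and how long C6-C4 is. The calculation gives the following: 27% into the stretch of the path in which the bonds change, the electronic energy at B3LYP-D3(BJ)/def2-SVP in the gas phase stands at 73.2 kcal/mol above the minimum at the reactant end of the path; C6-H4 is 1.70 Å long (bond order 0.12), C4-H4 is 1.13 Å long (0.82), C6-C4 is 2.20 Å long (0.69).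

Next, the location of the top. According to the calculation, the transition state lies at 41% of the stretch of the path in which the bonds change. On its character, judged by how far the bond changes have come, the transition state is central.

Then the question of stages: along the path the bonds change in one stage. The midpoints of the individual bonds can be noted beside that. For the new bond to hydrogen, C6-H4 is half changed at 43% of the stretch of the path in which the bonds change; for the old one, C4-H4 is half changed at 43% of that stretch. For the carbon-carbon bond, C6-C4 is half changed at 39% of that stretch.

Now the height. For the path itself the calculation gives a barrier of 81.1 kcal/mol in electronic energy above the minimum at the reactant end of the path at B3LYP-D3(BJ)/def2-SVP in the gas phase. A single point on the same geometries gives a barrier of 84.2 kcal/mol in electronic energy above the minimum at the reactant end of the path at ωB97M-V/def2-TZVP//B3LYP-D3(BJ)/def2-SVP in the gas phase.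

Last thing to check is the product side of the top: what is left between H4 and C4, what the distance between C6 and C4 is, and where the energy stands. The calculation finds that 75% into the stretch of the path in which the bonds change, the electronic energy at B3LYP-D3(BJ)/def2-SVP in the gas phase stands at 74.2 kcal/mol above the minimum at the reactant end of the path; C6-H4 is 1.12 Å long (bond order 0.82), C4-H4 is 1.75 Å long (0.12), C6-C4 is 2.54 Å long (0.11).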